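Look with me at what the forecaster saw, and ask what went through its mind on first seeing this drawing: `COc1cccc([C:7]#[N+:5][O-:8])c1.C[C:9]#[C:4]Br>>COc1cccc(-[c:7]2[n:5][o:8][c:4](Br)[c:9]2C)c1`. The forecaster thought of the class of the step before anything else. The step drawn here, read from left to right, is a 1,3-dipolar cycloaddition of a nitrile oxide to an alkyne. Partner A is `COc1cccc([C:7]#[N+:5][O-:8])c1`, which bears N5, C7 and O8, and partner B is `C[C:9]#[C:4]Br`, which bears C4 and C9.

You can read the rest off the drawing. Partner A carries a triple bond between C7 and N5, with O8 on N5 and a meta-methoxyphenyl ring on C7. Partner B carries a triple bond between C9 and C4, with a methyl group on C9 and a bromine on C4. Two bonds form, C7-C9 and O8-C4, and the product holds a ring of five atoms.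

What did the forecaster make of those two bonds? It expected both to be long at the saddle point, with the carbon-oxygen bond the longer of the two. It reasoned that the nitrile oxide carbon would be the more strongly interacting terminus, and that the oxygen end would trail. The forecaster thought the bromine on C4 would help the oxygen bond close late.

And where would the saddle point lie along the path? The forecaster reasoned that a strongly exothermic ring closure would keep it from lying very late, and it concluded that the transition state would be central.

How high would the climb be? The forecaster reasoned that alkynes would react more slowly than alkenes with nitrile oxides, and it thought a disubstituted alkyne slower still. It expected that to show in the barrier above the complex of the two partners.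

Turn now to the calculation, and start with the geometry. The optimised saddle point has C7-C9 at 2.27 Å at the transition state. The forecast of 2.20 Å for C7-C9 turned out 0.07 Å too short, which counts as a hit. At the oxygen end, the same structure has O8-C4 at 2.29 Å. The forecast of 2.50 Å for O8-C4 turned out 0.21 Å too long. For comparison, the finished ring has C7-C9 at 1.44 Å at the product end of the path and O8-C4 at 1.34 Å.

Lengths are one measure, and bond orders are a second. Bond orders are Wiberg bond orders in the IAO basis and charges are IAO charges, at B3LYP-D3(BJ)/def2-SVP. Inside the partners, the saddle point shows an N5-O8 bond order of 1.42 at the transition state, a C7-N5 bond order of 2.10 and a C9-C4 bond order of 2.51. How far have the new bonds come? C7-C9 stands at 20% of its change in bond order, and O8-C4 stands at 18% of its change in bond order. The two forming bonds have made 19% of their change in bond order on average. The blind forecast that the transition state would be central does not hold: the transition state is early.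

How many stages does the path have? The path has a single stage. Which pair of frontier orbitals lies closer? The gap from the HOMO of partner A to the LUMO of partner B at B3LYP-D3(BJ)/def2-SVP, 6.6 eV, is larger than the gap from the HOMO of partner B to the LUMO of partner A at B3LYP-D3(BJ)/def2-SVP, 5.5 eV.

Now you need energies. Energies are given in electronic energy at PBE0-D3(BJ)/def2-TZVP//B3LYP-D3(BJ)/def2-SVP in the gas phase and a barrier is counted from the complex of the two partners, unless something else is named. Across the whole step, the calculation gives a reaction energy that comes to -78.9 kcal/mol between the minima at the two ends of the path, in electronic energy at PBE0-D3(BJ)/def2-TZVP//B3LYP-D3(BJ)/def2-SVP in the gas phase. What does it cost the partners to reach the saddle-point shape, and what do they get back from each other? The 17.2 kcal/mol of electronic energy to distort partner A, the 9.8 kcal/mol of electronic energy to distort partner B and the electronic interaction energy of -12.8 kcal/mol between them add up to the barrier of 14.2 kcal/mol in electronic energy above the separated molecules at B3LYP-D3(BJ)/def2-SVP in the gas phase. One climb remains, and the computed path has a 21.7 kcal/mol barrier above the complex of the two partners, in electronic energy at PBE0-D3(BJ)/def2-TZVP//B3LYP-D3(BJ)/def2-SVP in the gas phase. The blind forecast of 14.0 kcal/mol for the barrier in electronic energy above the complex of the two partners at PBE0-D3(BJ)/def2-TZVP//B3LYP-D3(BJ)/def2-SVP in the gas phase turned out 7.7 kcal/mol too low.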